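`CO[C:7]([O:3][CH2:4][C:6](c1ccccc1)=[CH2:1])=[S:8]>>CO[C:7](=[O:3])[S:8][CH2:1][C:6](c1ccccc1)=[CH2:4]`

`COC(OC)[C:6](=[CH2:1])[CH2:4][O:3][C:7](OC)=[S:8]>>COC(OC)[C:6]([CH2:1][S:8][C:7](OC)=[O:3])=[CH2:4]`

The two reactions shown share their class: either one, taken from left to right as drawn, is a [3,3] rearrangement of an O-allylic thiono compound to the S-allylic thiolo compound, drawn as one step.

The one change between the two structures is the group on C6: a phenyl ring in the phenyl member, a dimethoxymethyl group in the dimethoxymethyl member. The left-hand side of each reaction has C7 carrying a methoxy group, a double bond to S8 and a single bond to O3. O3 is bonded to the methylene carbon C4, C4 is bonded to C6, and C6 is double-bonded to the methylene end C1. In both members the right-hand side has a new bond, S8-C1, and O3-C4 is lost. C7-O3 rises to a double bond and S8-C7 drops to a single bond. C4-C6 rises to a double bond and C6-C1 drops to a single bond. The changed group stands on C6 on both sides: directly on an atom with two changing bonds, and next to C1 and C4, the two carbons at the ends of the bonds made and lost. The atom of the group bonded to C6 is a ring carbon in the phenyl member and the carbon bearing both methoxy groups in the dimethoxymethyl member. The remaining atoms of the group lie further off.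

Right-hand side less left-hand side, taken between the reactant and the product, each at its lowest located minimum: that is either member's reaction energy; structures are not part of the comparison: reactants and products are those optimised at B3LYP-D3(BJ)/def2-SVP for both levels; reaction energies are ranked with their signs, the more negative being the lower, and not ranked at 1.0 kcal/mol or less apart; only the level changes; the reaction energies stay electronic and in the gas phase.

At B3LYP/def2-SVP the reaction energy of the phenyl member is -14.5 kcal/mol and that of the dimethoxymethyl member -12.8 kcal/mol; the two differ by 1.7 kcal/mol, with the phenyl member the lower.

The phenyl member's reaction energy at B3LYP-D3(BJ)/def2-SVP amounts to -15.0 kcal/mol, the dimethoxymethyl member's to -15.0 kcal/mol, one and the same value to the tenth: no lower member is named.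

The difference, the dimethoxymethyl member's reaction energy less the phenyl member's, is itself a reaction energy: that of a formal exchange, the dimethoxymethyl member's reaction run forwards and the phenyl member's run backwards.

From B3LYP/def2-SVP to B3LYP-D3(BJ)/def2-SVP, -0.5 kcal/mol is the shift of the phenyl member's reaction energy and -2.2 kcal/mol that of the dimethoxymethyl member's; the difference between the two changes by 1.7 kcal/mol, from +1.7 kcal/mol to 0.0 kcal/mol.

In this class, where 143 pairs of 121 reactions are counted, by size, reaction energies shift by 1.0 kcal/mol in the median and differences change by 1.1 kcal/mol; eight in ten differences change by no more than 2.0 kcal/mol; of 73 pairs with a lower member at B3LYP/def2-SVP, that member is still the lower at B3LYP-D3(BJ)/def2-SVP in 40, the other one in 3, and the call is too close in 30; this pair is part of that count.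

In the case of one more pair from this class, estimate the difference at B3LYP-D3(BJ)/def2-SVP by the one at B3LYP/def2-SVP; eight times out of ten the two lie within 2.0 kcal/mol; the ranking is kept in 40 of 73 ranked pairs; for a single reaction energy the median shift, 1.0 kcal/mol, is not above the 1.1 kcal/mol by which a difference changes; agreement between the two settings is counted; the accuracy of either level is a separate matter.

The rule, applied to this pair, misses by 1.7 kcal/mol, within the 2.0 kcal/mol allowed; and a ranking is possible at B3LYP/def2-SVP (the phenyl member lower) but not at B3LYP-D3(BJ)/def2-SVP.

How often such an estimate holds was counted on some computed cases of the class; for further cases it may hold less often.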